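Notes to self, one step, starting from the drawing: `C/[C:1](=[N:3]/[C:5](=O)[N:2](C)C)[CH:7]=[CH2:6]>>C[C:1]1([N:3]=[C:5]=O)[CH2:6][CH:7]1[N:2](C)C`. On the left, C1 carries a methyl group and a vinyl arm, C7-C6, and has a double bond to N3. N3 is bonded to C5, the carbonyl carbon, and C5 carries N2, the nitrogen of the dimethylamino group. On the right, C1, C6 and C7 make a three-membered ring. C1 still has its methyl group and now carries N3 as part of an isocyanate group, while N2 is bonded to C7.

Reading off the changes: two bonds form, C1-C6 and N2-C7, and one breaks, N2-C5. C7-C6 drops to a single bond, C5-N3 rises to a double bond, and C1-N3 drops to a single bond. So the dimethylamino group changes partner, from the carbonyl carbon to the vinyl carbon, and the far vinyl carbon closes onto C1. Walk along the changing bonds and they make a loop: C1, C6, C7, N2, C5, N3, back to C1. At the saddle point these reacting atoms form a ring of six atoms.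

The saddle point and the minima on both sides were optimised at B3LYP-D3(BJ)/def2-SVP. Every other level here is a single point on those geometries. Open questions: how high is the saddle point, what is the energy gap between the two ends, and how far do these numbers differ from level to level?

Energies are given in electronic energy at B3LYP-D3(BJ)/def2-SVP in the gas phase, unless something else is named, and a barrier is counted from the minimum at the reactant end of the path. The calculation puts the saddle point at a barrier of 50.3 kcal/mol in electronic energy above the minimum at the reactant end of the path at B3LYP-D3(BJ)/def2-SVP in the gas phase. The step as a whole comes with a 9.6 kcal/mol reaction energy in electronic energy between the minima at the two ends of the path at B3LYP-D3(BJ)/def2-SVP in the gas phase.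

Now the other two levels, taking the one with the same basis set next: B3LYP/def2-SVP. Here the saddle point stands at a barrier of 53.1 kcal/mol in electronic energy above the minimum at the reactant end of the path at B3LYP/def2-SVP//B3LYP-D3(BJ)/def2-SVP in the gas phase. For the whole step, the entry is a 10.2 kcal/mol reaction energy in electronic energy between the minima at the two ends of the path at B3LYP/def2-SVP//B3LYP-D3(BJ)/def2-SVP in the gas phase. Going from B3LYP-D3(BJ)/def2-SVP to B3LYP/def2-SVP//B3LYP-D3(BJ)/def2-SVP, in electronic energy in the gas phase, raises the barrier, counted from the minimum at the reactant end of the path, by 2.7 kcal/mol.

Last comes the third level, with another functional and another basis set. The saddle point now comes out at a barrier of 49.8 kcal/mol in electronic energy above the minimum at the reactant end of the path at M06-2X/def2-TZVP//B3LYP-D3(BJ)/def2-SVP in the gas phase. Between the two ends of the step lies a 5.4 kcal/mol reaction energy in electronic energy between the minima at the two ends of the path at M06-2X/def2-TZVP//B3LYP-D3(BJ)/def2-SVP in the gas phase. Going from B3LYP-D3(BJ)/def2-SVP to M06-2X/def2-TZVP//B3LYP-D3(BJ)/def2-SVP, in electronic energy in the gas phase, moves the barrier, counted from the minimum at the reactant end of the path, by 0.6 kcal/mol, which counts as about the same.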